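Notes to self, read the atoms slowly. Start at the reactant end of the path, with the open chain on the left of the arrow: `COC(OC)[C-:9]([C:7](C)=[CH2:2])[N+:3](C)=[CH2:5]>>COC(OC)[C:9]1=[C:7](C)[CH2:2][CH2:5][N:3]1C`.

On the left, N3 carries the formal plus charge, a methyl group and a double bond to C5, a methylene end. C9 carries the formal minus charge and is bonded to N3, to C7 and to the dimethoxymethyl group. C7 holds a methyl group and a double bond to C2, the other methylene end. So the chain runs C5, N3, C9, C7, C2, with a methylene end at each terminus.

The step drawn here, read from left to right, is a 1,5-electrocyclisation of a C-vinyl azomethine ylide.

The product holds a five-membered ring with one nitrogen in it. Now the bonds, read across the arrow. C5-C2 forms. C9-C7 rises to a double bond. N3-C5 drops to a single bond, and C7-C2 drops to a single bond as well. The formal charges on N3 and C9 are gone on the right: N3 is neutral, with bonds to its methyl group, C5 and C9. C2 and C5 are now ring methylene groups. The dimethoxymethyl group stays on C9, and the methyl group stays on C7.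

The level is B3LYP-D3(BJ)/def2-SVP in the gas phase, the energies are given in electronic energy and a barrier is counted from the minimum at the reactant end of the path, unless something else is named. Also, by bond order is meant the Wiberg bond order in the IAO basis. The bond to watch along the way is C5-C2, between the two methylene ends.

At 2% of the stretch of the path in which the bonds change, the electronic energy at B3LYP-D3(BJ)/def2-SVP in the gas phase is 3.0 kcal/mol above the minimum at the reactant end of the path, with C5-C2 at 2.75 Å (bond order 0.21).

Where does the transition state lie? The transition state comes at 32% of the stretch of the path in which the bonds change.

How high is the climb to it? The calculation gives a 6.6 kcal/mol barrier above the minimum at the reactant end of the path, in electronic energy at B3LYP-D3(BJ)/def2-SVP in the gas phase. Beside it stands a 6.2 kcal/mol barrier above the minimum at the reactant end of the path, in electronic energy at ωB97M-V/def2-TZVP//B3LYP-D3(BJ)/def2-SVP in the gas phase.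

How far has the bond change come at that saddle point? Judged by how far the bond change has come at the transition state, 31% (under 40% early, over 60% late), the transition state is early; the per cent of the stretch says where it lies on the way, which is another measure.

Where on the stretch does C5-C2 reach the midpoint of its change? C5-C2 has made half of its change by 47% of the stretch of the path in which the bonds change. Along the path the bonds change in one stage.

Now C5-C2 once more, at the far side of the stretch. At 98% of the stretch of the path in which the bonds change, the electronic energy at B3LYP-D3(BJ)/def2-SVP in the gas phase is 28.6 kcal/mol below the minimum at the reactant end of the path, with C5-C2 at 1.70 Å (bond order 0.96).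

The path goes on beyond the point at 98% of that stretch: the energy there is still 15.9 kcal/mol above the minimum at the product end of the path. Across the whole step the calculation finds a reaction energy that comes to -44.5 kcal/mol between the minima at the two ends of the path, in electronic energy at B3LYP-D3(BJ)/def2-SVP in the gas phase.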